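Which bonds have to be made and which broken in `COC(=O)[N:1]=[N+:4]=[N-:8].Fc1c(F)c(F)c([C:9]#[CH:3])c(F)c1F>>COC(=O)[n:1]1[n:4][n:8][c:9](-c2c(F)c(F)c(F)c(F)c2F)[cH:3]1`? Two bonds form, N1-C3 and N8-C9, and no pair of atoms comes apart.

N1 is the azide nitrogen that carries the ester group, and N8 is the terminal nitrogen of the same azide. C3 is the alkyne carbon with the hydrogen, and C9 is the alkyne carbon that carries the ring with five fluorine atoms. The product is drawn with a new ring of five atoms, three nitrogens and two carbons, and C3 still bears its hydrogen.

As drawn, from left to right, this step is a 1,3-dipolar cycloaddition of an azide to an alkyne.

Where does the saddle point of this step stand, and how much does its height depend on the level of theory? The saddle point and the minima on both sides were optimised at B3LYP-D3(BJ)/def2-SVP. Every other level here is a single point on those structures: first M06-2X/6-31G(d), then ωB97M-V/def2-TZVP. What does each single point do to the barrier? What does the barrier come to at each level? And what becomes of the reaction energy?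

What follows is electronic energy at B3LYP-D3(BJ)/def2-SVP in the gas phase, with each barrier counted from the separated molecules, wherever nothing else is named. The shifts come first, beginning with the first single point. Going from B3LYP-D3(BJ)/def2-SVP to M06-2X/6-31G(d)//B3LYP-D3(BJ)/def2-SVP, in electronic energy in the gas phase, raises the barrier, counted from the separated molecules, by 4.7 kcal/mol. Now the second single point, on the same structures. Going from B3LYP-D3(BJ)/def2-SVP to ωB97M-V/def2-TZVP//B3LYP-D3(BJ)/def2-SVP, in electronic energy in the gas phase, raises the barrier, counted from the separated molecules, by 6.6 kcal/mol.

How high is the saddle point itself? Take the levels in the same order. The optimised structures carry a barrier of 14.5 kcal/mol above the separated molecules, in electronic energy at B3LYP-D3(BJ)/def2-SVP in the gas phase. The first single point assigns the saddle point a barrier of 19.2 kcal/mol above the separated molecules, in electronic energy at M06-2X/6-31G(d)//B3LYP-D3(BJ)/def2-SVP in the gas phase. The second single point assigns it a barrier of 21.1 kcal/mol above the separated molecules, in electronic energy at ωB97M-V/def2-TZVP//B3LYP-D3(BJ)/def2-SVP in the gas phase.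

What remains is the other end of the path, the closed ring of the product. The optimised structures give a reaction energy that comes to -67.4 kcal/mol between the separate, relaxed molecules of the two sides, in electronic energy at B3LYP-D3(BJ)/def2-SVP in the gas phase. The first single point gives a reaction energy that comes to -72.7 kcal/mol between the separate, relaxed molecules of the two sides, in electronic energy at M06-2X/6-31G(d)//B3LYP-D3(BJ)/def2-SVP in the gas phase. The second single point gives a reaction energy that comes to -66.5 kcal/mol between the separate, relaxed molecules of the two sides, in electronic energy at ωB97M-V/def2-TZVP//B3LYP-D3(BJ)/def2-SVP in the gas phase.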